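`C[SiH2:7][CH2:8]/[CH:4]=[CH:2]/c1ccc(F)cc1>>C[SiH2:7][C@H:2](c1ccc(F)cc1)[CH:4]=[CH2:8]`

`C[SiH2:7][CH2:8]/[CH:4]=[CH:2]/CC#N>>C[SiH2:7][C@@H:2](CC#N)[CH:4]=[CH2:8]`

Each of the two reactions drawn here, read from left to right, is a 1,3-silyl shift of an allylsilane.

A single group separates the two structures: on C2, the 4-fluorophenyl member carries a 4-fluorophenyl ring, bonded through a ring carbon, and the cyanomethyl member carries a cyanomethyl group, bonded through the methylene carbon that bears the cyano group. The remainder of the two reactants is alike. In each, the silicon atom Si7 bears a methyl group and two hydrogens and is bonded to the methylene carbon C8; C8 is bonded to C4, and C4 is joined to C2 by a double bond. In both members, the bond Si7-C2 forms and the bond Si7-C8 breaks. C4-C2 drops to a single bond, and C8-C4 rises to a double bond. The varied group stands directly on a reacting atom: C2 is one end of the new bond to silicon. In each product, C2 carries four different substituents: a hydrogen, Si7, the varied group and a vinyl group made of C4 and C8, with C8 as its methylene end. Each product is again an allylsilane.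

No lower barrier is named where the two lie within 1.0 kcal/mol; the numbers compared are electronic energies in the gas phase; both members' barriers are counted from the reactant at its lowest located minimum; the geometries come from B3LYP-D3(BJ)/def2-SVP for both levels.

At B3LYP/def2-SVP, the 4-fluorophenyl member has a barrier of 49.9 kcal/mol and the cyanomethyl member one of 51.3 kcal/mol: the 4-fluorophenyl member has the lower one, by 1.4 kcal/mol.

The 4-fluorophenyl member's barrier stands at 47.9 kcal/mol and the cyanomethyl member's at 49.4 kcal/mol at B3LYP-D3(BJ)/def2-SVP, a gap of 1.5 kcal/mol with the 4-fluorophenyl member as the lower.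

Going from B3LYP/def2-SVP to B3LYP-D3(BJ)/def2-SVP, the barrier of the 4-fluorophenyl member moves by -2.0 kcal/mol, that of the cyanomethyl member by -1.9 kcal/mol: the gap (the cyanomethyl member's barrier less the 4-fluorophenyl member's) goes from +1.4 kcal/mol to +1.5 kcal/mol and so moves by 0.1 kcal/mol.

Among 245 counted pairs that 186 reactions of the class form, a gap moves by 0.4 kcal/mol in the median where a barrier moves by 2.0 kcal/mol (sizes alone), and by 0.8 kcal/mol or less in eight pairs of ten; the order that is called at B3LYP/def2-SVP, in 158 pairs, stands at B3LYP-D3(BJ)/def2-SVP in 145, is turned round in none and is too close to call in 13; this pair is among those counted.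

If a further pair of this class is in question, the gap at B3LYP/def2-SVP stands for the gap at B3LYP-D3(BJ)/def2-SVP, give or take 0.8 kcal/mol in eight cases of ten; a single barrier is another matter: its median move, 2.0 kcal/mol, is at least twice the gap's, 0.4 kcal/mol; these numbers leave aside how near either level comes to the truth.

This pair's own move of the gap, 0.1 kcal/mol, lies within the 0.8 kcal/mol of eight in ten; the 4-fluorophenyl member has the lower barrier at B3LYP/def2-SVP and at B3LYP-D3(BJ)/def2-SVP alike: the order holds.

How often such an estimate holds was counted on some computed cases of the class; for further cases it may hold less often.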